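`c1(N)n[cH:8][c:6](-[c:7]2[c:3]([C:2]#N)nn([cH:1]2)C)[c:10]2c1oc([cH:4]2)-c1csc2cnccc12`

How high is the barrier to turning one ring against the other about C6-C7 in this molecule? The answer starts from the drawing. `c1(N)n[cH:8][c:6](-[c:7]2[c:3]([C:2]#N)nn([cH:1]2)C)[c:10]2c1oc([cH:4]2)-c1csc2cnccc12` The moving part is C6-C7, the bond that joins a carbon of a five-membered diazole ring, which carries a methyl group on nitrogen, to a carbon of a pyridine ring. That pyridine ring bears an amino group and is fused to a furan ring, and the furan ring holds a thienopyridine far from the moving bond. The motion is a turn about the bond that joins two aromatic rings, through the flat form. Next to the axis, C8 bears a hydrogen, C10 belongs to a fused ring, C1 bears a hydrogen and C3 bears a cyano group. The coordinates and energies were produced by a neural network potential named OrbMol v2.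

The forecaster reasoned from the drawing alone. It judged that neither ring carried a bulky group beside the axis, and it looked for a low barrier and a moderately twisted minimum. In the flat form it saw H8 pressing on the cyano group, whose carbon C2 lay in its path, while H1 faced H4 on the furan ring beyond C10. It thought the contact of the hydrogens milder than in a system of fused six-membered rings, as the five-membered rings splayed their outer bonds apart, and it counted the wide exterior angles at C7 as relief on both sides. Conjugation from the amino-bearing pyridine into the cyano-substituted diazole, it reasoned, opposed the twist, while the distant thienopyridine played only a small electronic part. Weighing these, it settled on a starting twist below that of a comparable biaryl built from six-membered rings, and a modest cost for the flat transition state, with ring angles bending to absorb part of the strain.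

The potential imitates ωB97M-V/def2-TZVPD. The geometry comes first. The twist of one ring against the other goes from about 40° at the outset to 0° at the top and to about 40° at the finish. At the top C10 faces C1 and C8 faces C3. The dihedral angle C10-C6-C7-C3 is 180° at the top. At the top, where C10 meets C1, H4···H1 is down to 2.01 Å, and where C8 passes C3, the nearest approach is H8···C2 at 2.38 Å. C6-C7 stays at 1.47 Å throughout, and the angle C8-C6-C7 keeps the value 122° from start to end.

The energies come next. Barriers count from the first minimum, in gas-phase electronic energy. The path from the first minimum takes a climb of 2.0 kcal/mol to the saddle point. The path was followed from one starting conformer. The end minus the start is 0.2 kcal/mol, too little to call one the lower. A second flat form, C10 beside C3, was left out.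

The forecast can now be judged. The guess for the barrier, 2.6 kcal/mol, proved 0.6 kcal/mol too high. On the twist at the start the forecaster offered 36°, which is about 4° too narrow.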